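Question: for the step `[cH:1]1[c:7](c([N+]([O-])=O)cn[c:5]1Nc1ccc(cc1)C#N)Oc1c(C)cc(C)cc1C.F[C:6](F)F>>[N+](=O)(C1[C:7]([C@@H:1]([C:6](F)(F)F)[C:5](Nc2ccc(C#N)cc2)=NC=1)Oc1c(C)cc(C)cc1C)[O-]`, how large is the barrier, and how long is C1-C6 in the transition state?

The forecaster could see the structures, the bonds that change, the level and the medium, but it saw no number of the calculation. The step is an attack of a small carbon radical on a carbon of a six-membered aromatic ring. In the product C6 is bonded to C1, which keeps its hydrogen. Beside the new bond C1-C6, the ring bonds C7-C1 and C1-C5 each drop to a single bond in the product as drawn.

The forecaster reasoned that the trifluoromethyl radical was strongly electrophilic. It reasoned that the anilino nitrogen on C5 and the aryloxy oxygen on C7 both pushed electron density onto C1. The forecaster judged C1 to be the most nucleophilic ring position despite the nitro group and the ring nitrogen. It expected that position to suit the low-lying singly occupied orbital of the radical well. It expected the new carbon-carbon bond to more than pay for the lost aromatic character, and it judged the transition state to be early. The forecaster reasoned that this polar match would keep the electronic part of the barrier down. To the forecaster, the free energy barrier was mainly the price of the entropy lost when two separate species became one. The forming C1-C6 bond should therefore stay long at that early transition state.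

Throughout, energies are gas-phase free energy (Grimme's treatment of low modes, 1 atm and 298 K), counted from the separate molecules, unless noted. The source of both geometries and energies is OrbMol v2, which is a neural network potential.

The height of the step is the part of the question to answer now, and the calculation finds a barrier that comes to 14.8 kcal/mol. The blind guess of 10.5 kcal/mol for the barrier lies 4.3 kcal/mol under the calculated value. One initial conformer lies behind the barrier.

The energy balance of the step is a reaction energy that comes to -9.3 kcal/mol between the isolated, relaxed molecules of both sides.

Next, the ring around C1 shows C7-C1 at 1.38 Å at the path's reactant end and a C1-C5 distance of 1.40 Å in the path's first minimum. The same two ring bonds have C7-C1 of length 1.40 Å at the saddle point and a C1-C5 distance of 1.43 Å at the transition state. The optimised structures complete the pair with C7-C1 of length 1.50 Å at the product end of the path and a C1-C5 distance of 1.52 Å at the product end of the path.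

For the new bond, the calculation returns C1-C6 measuring 1.53 Å at the product end. The answer on the forming bond is a C1-C6 distance of 2.26 Å at the transition state. The guess of 2.35 Å for C1-C6 is 0.09 Å longer than the calculated value. The potential aims to copy ωB97M-V in def2-TZVPD. The energy of the separated reactants was raised by four tenths of a kcal/mol, a correction fitted to DFT on steps of this kind.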